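Four bonds are at stake in `O=[C:2]=[CH2:3].C[Si](C)(C)C=[C:4]=[O:8]>>C[Si](C)(C)/C=[C:4]1/[CH2:3][C:2](=O)[O:8]1`: C3-C4 and C2-O8 are to be made, and C3-C2 and C4-O8 are drawn double on the left and single on the right. Neither of those two is broken outright; each drops to a single bond.

What are the two molecules that meet? The one is the parent ketene, `O=[C:2]=[CH2:3]`: C3 is a methylene end, bearing two hydrogens, and C2 is the carbon between C3 and an oxygen atom. The other is a ketene with a trimethylsilyl group, `C[Si](C)(C)C=[C:4]=[O:8]`: C4 is the carbon between O8 and a carbon that bears one hydrogen and the silicon atom. The three methyl groups stand on that silicon.

What comes out of them? One molecule, `C[Si](C)(C)/C=[C:4]1/[CH2:3][C:2](=O)[O:8]1`. Its ring holds four atoms: C4, C3, C2 and O8.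

The step drawn here, read from left to right, is a [2+2] cycloaddition of two ketenes to a 4-alkylidene beta-lactone (the diketene type).

Which atom is joined to which? The methylene end C3 of the parent ketene is joined to C4 of the silyl ketene, so a new carbon-carbon bond closes one side of the ring. O8 of the silyl ketene is joined to C2 of the parent ketene, and that new bond closes the other side. Each molecule gives two adjacent ring atoms: C3 and C2 from the one, C4 and O8 from the other.

What does each reacting atom carry? C3 ends as a ring methylene, with both hydrogens still on it. C2 keeps its outer oxygen as a carbonyl group, and that carbon-oxygen double bond stands on both sides of the arrow. O8 bears no substituent and ends as the ring oxygen between C2 and C4. C4 keeps its double bond to the carbon that bears the trimethylsilyl group; that double bond also stands on both sides of the arrow, and in the product it lies outside the ring. The silicon is bonded to that outer carbon and to none of the reacting atoms.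

How far have C3-C4 and C2-O8 come at the saddle point of this step?

A bond's progress is the share made of its change in Wiberg bond order from end to end of the path; the energies, electronic, in the gas phase, at B3LYP-D3(BJ)/def2-SVP, count from the complex of the two partners. The step has a barrier of 29.2 kcal/mol and a reaction energy of -17.4 kcal/mol. At the saddle point C3-C4 measures 1.69 Å (bond order 0.67) and C2-O8 measures 2.34 Å (bond order 0.15).

At the saddle point the two forming bonds have come 41% of their way on the mean; its class, 251 steps computed alike, has a median of 33%, with eight of ten from 26% to 44%: this step lies inside that span. These steps split at their median reaction energy, -30.8 kcal/mol: the more downhill half has its saddle points at a median of 28%, the other half at 39%: in this class the bonds have come less far at the saddle points of the more downhill steps; this step is of the less downhill half. Three classes, computed alike and ordered by their median reaction energies, each with that median and, behind it, the median of how far the bonds have come at its saddle points: 46 steps of the kind a 1,3-dipolar cycloaddition of a nitrile ylide to an alkyne: -91.5 kcal/mol, 16%; this step's own class, 251 steps: -30.8 kcal/mol, 33%; 74 steps of the kind a loss of dinitrogen from a 2,5-disubstituted tetrazole to a nitrile imine: +20.4 kcal/mol, 68%.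

In 97 of every 100 steps of this step's class the bond that stands in C3-C4's place is further along at the saddle point than the one in C2-O8's, in 0 the other way round; in 3 the two are level or no call can be made; in this step C3-C4 is the further along. In this step's class the bonds have come within 11 points of the class's median in eight of ten or more of the steps: so much to allow for on a next step of the class; less far the more downhill that next step is.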